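Start with the drawings, and read the groups off them before you think about energies. Here is the cyanomethyl member as drawn: `N#CC[N:3]=[N+:6]=[N-:5].C/[CH:1]=[CH:2]/C1CCC1>>C[C@H:1]1[N:3](CC#N)[N:6]=[N:5][C@@H:2]1C1CCC1`. And here is the vinyl member: `C=C[N:3]=[N+:6]=[N-:5].C/[CH:1]=[CH:2]/C1CCC1>>C=C[N:3]1[N:6]=[N:5][C@@H:2](C2CCC2)[C@@H:1]1C`. What differs? Only the group on N3 of the azide, so compare `N#CC[N:3]=[N+:6]=[N-:5]` with `C=C[N:3]=[N+:6]=[N-:5]`. The alkene `C/[CH:1]=[CH:2]/C1CCC1` is the same in both members, with a methyl group on C1 and a cyclobutyl group on C2.

Where does the change sit relative to the reacting atoms? It sits directly on a reacting atom: N3 takes on the new bond N3-C1, and the terminal nitrogen N5 takes on the new bond N5-C2. Meanwhile N3-N6 drops to a single bond, and so does C1-C2. The product ring holds five atoms: C1, N3, N6, N5 and C2. The group that varies stays outside that ring, attached to N3.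

What would you expect from these structures alone? The forecaster reasoned that the electron-rich alkene would fill the empty orbital of the azide. It argued that the cyano group would lower that orbital inductively through the methylene. The forecaster thought that the vinyl group would conjugate with N3 and the azide. It expected part of that stabilization to be lost on the way to the transition state. The forecaster also thought that the vinyl group would raise the filled orbital of the azide. It concluded that the cyanomethyl member should have the lower barrier, and it also guessed the size of the gap.

Unless something else is named, an energy here is an electronic energy at ωB97M-V/def2-TZVP on geometries from B3LYP-D3(BJ)/def2-SVP in the gas phase and a barrier is counted from the separated molecules. On the order of the two members, the blind forecast that the cyanomethyl member would have the lower barrier holds: the barrier in electronic energy above the separated molecules at ωB97M-V/def2-TZVP//B3LYP-D3(BJ)/def2-SVP in the gas phase for the cyanomethyl member, 18.4 kcal/mol, is lower than that for the vinyl member, 20.3 kcal/mol. The blind forecast of 1.5 kcal/mol for the gap by which the cyanomethyl member would lie below the other, both barriers taken in electronic energy above the separated molecules at ωB97M-V/def2-TZVP//B3LYP-D3(BJ)/def2-SVP in the gas phase, came out 0.4 kcal/mol too small, which counts as a hit. Going from the cyanomethyl member to the vinyl member, the barrier in electronic energy above the separated molecules at ωB97M-V/def2-TZVP//B3LYP-D3(BJ)/def2-SVP in the gas phase of the vinyl member lies 1.9 kcal/mol above that of the cyanomethyl member.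

Now turn to the transition state of each member, where the reacting atoms form a ring of five atoms. The bond orders are of Wiberg's kind, in the IAO basis, at B3LYP-D3(BJ)/def2-SVP. Which bond should you ask about? Take N3-C1, on the atom that carries the varied group, and then N5-C2 at the terminal nitrogen. The two members are about the same in the mean share of their change in bond order that the two forming bonds have made, the share of its change in bond order that N3-C1 has made, the share of its change in bond order that N5-C2 has made and the synchronicity, all at the transition state.

And where do the saddle points sit along the path? The transition state is early in both members.

Where does the step end? The products are `C[C@@H]1[C@@H](C2CCC2)N=NN1CC#N` for the cyanomethyl member and `C=CN1N=N[C@@H](C2CCC2)[C@@H]1C` for the vinyl member. The reaction energy in electronic energy between the separate, relaxed molecules of the two sides at ωB97M-V/def2-TZVP//B3LYP-D3(BJ)/def2-SVP in the gas phase for the vinyl member, -34.9 kcal/mol, is higher than that for the cyanomethyl member, -36.7 kcal/mol.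

Finally, go back to the two barriers and read them at the level that supplied the geometries: the barrier in electronic energy above the separated molecules at B3LYP-D3(BJ)/def2-SVP in the gas phase for the cyanomethyl member, 11.8 kcal/mol, is lower than that for the vinyl member, 13.5 kcal/mol.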